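Student: In `O=[C:5]=[CH:7]F.COc1ccccc1[CH:4]=[O:6]>>COc1ccccc1[C@H:4]1[C@H:7](F)[C:5](=O)[O:6]1`, which bonds have to be made and broken, and how far apart do the two sides of this step lie?

Tutor: The bonds to make are C7-C4 and C5-O6. The step drawn here, read from left to right, is a [2+2] cycloaddition of a ketene with a carbonyl compound to a beta-lactone. Two molecules stand on the left. The first, `O=[C:5]=[CH:7]F`, is fluoroketene: C5 is its central carbon, joined to C7 by a double bond, and C7 carries the fluorine and one hydrogen. The second, `COc1ccccc1[CH:4]=[O:6]`, is ortho-methoxybenzaldehyde: C4 is the aldehyde carbon, joined to O6 by a double bond, and C4 stands on the benzene ring, with the methoxy group on the neighbouring ring carbon. The new bond C7-C4 joins the fluorine-bearing carbon of the ketene to the aldehyde carbon. The new bond C5-O6 joins the central carbon of the ketene to the aldehyde oxygen. Neither old connection is lost altogether: C7-C5 drops to a single bond, and C4-O6 drops to a single bond. One molecule stands on the right, `COc1ccccc1[C@@H:4]1[O:6][C:5](=O)[C@H:7]1F`, and its four-membered ring runs through C4, C7, C5 and O6. In this product C4 and C7 are both stereocentres, each bearing one hydrogen, and the drawing fixes the configuration at each.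

The class is one in which two molecules become one; each reaction energy is the difference between the separate, relaxed molecules of the two sides: what the product side has, less what the reactant side has; the level is B3LYP-D3(BJ)/def2-SVP in the gas phase, for geometries and harmonic frequencies too. A correction of +4.3 kcal/mol leads from this step's reaction energy of -41.5 kcal/mol in electronic energy to -37.2 kcal/mol with zero-point energy. Joining two molecules into one turns part of their free motion into vibrations; each vibration holds zero-point energy even at absolute zero, and the product side carries more of that energy. Across all classes, over 22,029 computed steps in which two molecules become one (none larger than 28 non-hydrogen atoms), +4.5 kcal/mol is the median correction, and from +3.4 kcal/mol to +5.6 kcal/mol lie four in five; so a step of no known class is estimated by its electronic reaction energy plus 4.5 kcal/mol, with 1.1 kcal/mol as the margin. That count is mostly of cycloadditions, though, and a whole class of any kind can lie outside its margin. In this class by itself 383 steps are counted: a median correction of +4.8 kcal/mol, with four in five from +4.2 kcal/mol to +5.2 kcal/mol; the step told here stands inside that range. On a further step of the class the estimate of the reaction energy with zero-point energy is its electronic reaction energy plus 4.8 kcal/mol, give or take 0.6 kcal/mol, as far as that range reaches from the median; what the margin covers is the correction's spread, not the error of a reaction energy. On this step, by the count of molecules alone, -41.5 kcal/mol plus 4.5 kcal/mol gives -37.0 kcal/mol, 0.2 kcal/mol from the computed -37.2 kcal/mol: inside the count's margin of 1.1 kcal/mol. With the class's median instead, -41.5 kcal/mol plus 4.8 kcal/mol makes -36.7 kcal/mol, 0.5 kcal/mol away from the computed -37.2 kcal/mol, inside the class's margin of 0.6 kcal/mol; the nearer estimate is the coarser one.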